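A forecaster was shown the structures of this step and the bonds that change, and it saw no number of the calculation. The reaction as drawn is `CCc1ccc(Nc2nc(-c3cccc(Cl)c3)cs2)cc1[S@:6]([CH2:2][CH:1]=[CH2:7])=[O:9]>>c1cc(Nc2scc(-c3cc(Cl)ccc3)n2)cc([S:6][O:9][CH2:7][CH:1]=[CH2:2])c1CC`. The reaction is a [2,3]-sigmatropic shift of an allyl sulfoxide. In the reactant S6 carries O9, the aryl ring and the allyl chain through C2, and C1 is double-bonded to C7. The aryl ring also bears an ethyl group and an amino group, and that amino group links it to a thiazole ring with a chlorophenyl group. In the product O9 sits between S6 and C7. C7-O9 forms and C2-S6 breaks. C1-C2 turns into a double bond, while C7-C1 and S6-O9 each drop to a single bond.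

The forecaster reasoned that the reactant should be the more stable side, because its sulfur-oxygen bond should be stronger than the one in the product. The forecaster concluded that the transition state should lie toward the product. The forecaster expected C2-S6 to be clearly stretched, since it judged this long bond weak and easily extended. The forecaster expected C7-O9 to be long beside a normal single bond, and it pictured that bond as fairly advanced. The forecaster judged the ethyl group and the amino-thiazole substituent too remote to change the barrier much, though it was mistaken to call the ethyl group remote, since that group is ortho to the sulfoxide. The forecaster reasoned that the aryl ring should lower the barrier slightly through mild conjugation with the sulfur.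

Now the calculation. The neural network potential OrbMol v2 gave coordinates and energies. The measure is gas-phase electronic energy, from the reactant-side minimum, save where noted. For the shift as drawn, the computation finds a 24.5 kcal/mol barrier. The blind guess of 21.0 kcal/mol for the barrier lies 3.5 kcal/mol under the calculated value. The path started from a single starting conformer.

The geometry of the saddle point comes next. The Wiberg bond orders were taken from GFN2-xTB. Among the bonds that change in order, the transition state shows an S6-O9 bond order of 1.59 at the saddle point, a C1-C2 bond order of 1.51 and a C7-C1 bond order of 1.43.

The bond that breaks appears in the reactant with C2-S6 of length 1.84 Å at the reactant end. The transition state has a C2-S6 bond order of 0.35 at the saddle and a C2-S6 distance of 2.43 Å at the saddle point. The guess of 2.40 Å for C2-S6 is 0.03 Å shorter than the calculated value.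

The bond that forms appears in the product with C7-O9 of length 1.45 Å at the product end of the path. The saddle point carries a C7-O9 bond order of 0.35 at the transition state and a C7-O9 distance of 2.01 Å in the transition state. The forecast of 2.08 Å for C7-O9 is 0.07 Å longer than the calculated value. The potential imitates ωB97M-V/def2-TZVPD. One shift fitted to DFT on related steps lowered the energy of the saddle point by three tenths of a kcal/mol.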